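How far along its path does the saddle point of the step `C[CH:6]=[C:9]=O.CC(C)[CH:1]=[C:4]=O>>CC(C)[C@@H:1]1[C:9](=O)[C@@H:6](C)[C:4]1=O` lie, how does that go with the reaction energy, and does this step go with its class?

The bonds to be made are C6-C4 and C9-C1, and neither is present in the reactants. No bond is lost outright in the drawn structures. C6-C9 and C1-C4 are double bonds in the reactants, and each drops to a single bond in the product. These four carbons are the reacting atoms. The step drawn here, read from left to right, is a [2+2] cycloaddition of two ketenes to a cyclobutane-1,3-dione.

Take the partners one at a time. One partner, `C[CH:6]=[C:9]=O`, carries a methyl group: C6 bears that methyl group and one hydrogen, and C9, the central carbon of the chain, bears the oxygen through a double bond. The other partner, `CC(C)[CH:1]=[C:4]=O`, has the same chain with an isopropyl group at its end: C1 bears the isopropyl group and one hydrogen, and C4 bears the oxygen through a double bond. The isopropyl group is attached through its branching carbon, which holds two methyl groups and one hydrogen. That branching carbon stands directly next to C1. So each partner brings one substituted end carbon and one carbon bearing oxygen, and the partners differ in the group on the end carbon.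

The new bonds join unlike atoms. C6-C4 links the methyl-bearing carbon to the oxygen-bearing carbon of the other partner. C9-C1 links the other oxygen-bearing carbon to the isopropyl-bearing carbon.

The product `CC(C)[C@H:1]1[C:4](=O)[C@H:6](C)[C:9]1=O` holds a ring of four carbons. Walking round it from C1, one meets C9, then C6, then C4, and C4 is joined back to C1. C9 and C4 each keep their double bond to oxygen, and they are separated by C1 on one side and by C6 on the other. C1 now has bonds to C9, C4, the branching carbon of the isopropyl group and one hydrogen. C6 has bonds to C9, C4, the methyl carbon and one hydrogen. Each of these two atoms is drawn as a stereocentre. Every species is neutral as drawn, and the product holds all the atoms of both partners.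

How far a bond has come means the share that it has made of its change in Wiberg bond order between the path's two ends; energies are electronic, at B3LYP-D3(BJ)/def2-SVP, in the gas phase, counted from the complex of the two partners. 18.3 kcal/mol is the barrier, -27.3 kcal/mol the reaction energy. The saddle point has C6-C4 at 1.71 Å (bond order 0.65) and C9-C1 at 2.69 Å (bond order 0.14). At the saddle point the two forming bonds have come 42% of their way on the mean; its class, 68 steps computed alike, has a median of 39%, with eight of ten from 29% to 47%: this step lies inside that span. Cut in two at their median reaction energy, -27.8 kcal/mol, these steps part so: the more downhill half has its saddle points at a median of 33%, the other half at 43%: in this class the bonds have come less far at the saddle points of the more downhill steps; this step is of the less downhill half. Three classes, computed alike and ordered by their median reaction energies, each with that median and, behind it, the median of how far the bonds have come at its saddle points: a 1,3-dipolar cycloaddition of an azomethine imine to an alkyne, 57 steps: -58.7 kcal/mol, 24%; this step's class, 68 steps: -27.8 kcal/mol, 39%; a Chugaev elimination, 42 steps: +2.6 kcal/mol, 45%. Over the steps of this step's class the bond in C6-C4's place is the further along at the saddle point in 99 of every 100, the one in C9-C1's place in 1; in 0 the two are level or no call can be made; in this step C6-C4 is the further along.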